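Start with what sits on the reacting atoms in `C[N:1]=[N+:6]=[N-:5].CCC[C:7]1=[CH:2]CCC1>>CCC[C@@:7]12CCC[C@@H:2]1[N:5]=[N:6][N:1]2C`. N1 carries a methyl group, N6 is the positively charged centre of the azide, and N5 is its negatively charged end. On the five-membered ring, C7 carries the propyl chain and C2 carries one hydrogen. Which bonds change? Two bonds form, N1-C7 and N5-C2. N1-N6 drops to a single bond, and C7-C2 drops to a single bond. The new ring holds N1, N6, N5, C2 and C7.

The step drawn here, read from left to right, is a 1,3-dipolar cycloaddition of an azide to an alkene.

What would you predict from these structures alone? The forecaster reasoned that the azide lacked any withdrawing group to lower its acceptor orbital, and that the frontier-orbital gap should be wide. It reasoned that the propyl group should raise the alkene's highest occupied orbital somewhat. The forecaster expected a barrier typical of azide additions to simple alkenes. It expected this placing of the two ends to push the barrier up slightly. For the overall energy, the forecaster reasoned that trading two pi bonds for two carbon-nitrogen sigma bonds should release energy. It expected the lost delocalization of the azide and lone-pair repulsion in the new ring to temper that gain.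

Now for the calculation: unless something else is named, barriers are counted from the separated molecules and given in electronic energy, in the gas phase, at ωB97M-V/def2-TZVP//B3LYP-D3(BJ)/def2-SVP. How high is the saddle point? The calculation finds a barrier of 19.3 kcal/mol in electronic energy above the separated molecules at ωB97M-V/def2-TZVP//B3LYP-D3(BJ)/def2-SVP in the gas phase. The blind forecast of 26.0 kcal/mol for the barrier in electronic energy above the separated molecules at ωB97M-V/def2-TZVP//B3LYP-D3(BJ)/def2-SVP in the gas phase came out 6.7 kcal/mol too high.

Now go through the kinds of energy. Zero-point energy is the vibrational energy that a molecule retains even in its lowest state. With that term, the step shows a barrier of 20.2 kcal/mol in electronic energy with zero-point energy above the separated molecules at ωB97M-V/def2-TZVP//B3LYP-D3(BJ)/def2-SVP in the gas phase. Enthalpy comes next, with a barrier of 19.7 kcal/mol in enthalpy above the separated molecules at ωB97M-V/def2-TZVP//B3LYP-D3(BJ)/def2-SVP in the gas phase. For free energy, you read a barrier of 32.9 kcal/mol in free energy (harmonic, 1 atm) above the separated molecules at ωB97M-V/def2-TZVP//B3LYP-D3(BJ)/def2-SVP in the gas phase. What about the low modes? Their treatment gives a barrier of 33.3 kcal/mol in free energy (low modes after Grimme, 1 atm) above the separated molecules at ωB97M-V/def2-TZVP//B3LYP-D3(BJ)/def2-SVP in the gas phase. And the standard state? Here you meet a barrier of 31.1 kcal/mol in free energy (harmonic, 1 M) above the separated molecules at ωB97M-V/def2-TZVP//B3LYP-D3(BJ)/def2-SVP in the gas phase. Beside it stands a barrier of 31.4 kcal/mol in free energy (low modes after Grimme, 1 M) above the separated molecules at ωB97M-V/def2-TZVP//B3LYP-D3(BJ)/def2-SVP in the gas phase.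

Now keep the geometries and vary the method. Keeping the structures of the saddle point and of the minima on both sides as B3LYP-D3(BJ)/def2-SVP gave them, the barrier in electronic energy above the separated molecules in the gas phase is 13.1 kcal/mol at B3LYP-D3(BJ)/def2-SVP, 12.3 kcal/mol at B3LYP-D3(BJ)/6-31G(d), 18.3 kcal/mol at M06-2X/6-311+G(d,p), 16.9 kcal/mol at M06-2X/6-31G(d) and 19.3 kcal/mol at ωB97M-V/def2-TZVP. Take the shifts in turn. Going from B3LYP-D3(BJ)/def2-SVP to B3LYP-D3(BJ)/6-31G(d)//B3LYP-D3(BJ)/def2-SVP, in electronic energy in the gas phase, moves the barrier, counted from the separated molecules, by 0.8 kcal/mol: the two values count as about the same. Going from B3LYP-D3(BJ)/def2-SVP to M06-2X/6-31G(d)//B3LYP-D3(BJ)/def2-SVP, in electronic energy in the gas phase, raises the barrier, counted from the separated molecules, by 3.8 kcal/mol. Going from B3LYP-D3(BJ)/def2-SVP to M06-2X/6-311+G(d,p)//B3LYP-D3(BJ)/def2-SVP, in electronic energy in the gas phase, raises the barrier, counted from the separated molecules, by 5.2 kcal/mol.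

Where does the step lead? The path ends with a reaction energy that comes to -29.3 kcal/mol in electronic energy between the minima at the two ends of the path at ωB97M-V/def2-TZVP//B3LYP-D3(BJ)/def2-SVP in the gas phase. It also carries a reaction energy that comes to -25.2 kcal/mol in electronic energy between the minima at the two ends of the path at B3LYP-D3(BJ)/def2-SVP in the gas phase. The separated species show a reaction energy that comes to -34.2 kcal/mol in electronic energy between the separate, relaxed molecules of the two sides at ωB97M-V/def2-TZVP//B3LYP-D3(BJ)/def2-SVP in the gas phase. The blind forecast of -31.0 kcal/mol for the reaction energy in electronic energy between the separate, relaxed molecules of the two sides at ωB97M-V/def2-TZVP//B3LYP-D3(BJ)/def2-SVP in the gas phase came out 3.2 kcal/mol too high.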